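`[BH3-:6][NH3+:3].C[C:5](C)=[N:8]c1cccc(F)c1>>[BH2:6][NH2:3].C[CH:5](C)[NH:8]c1cccc(F)c1`

`[BH3-:6][NH3+:3].CC(C)[N:8]=[C:5](C)C>>[BH2:6][NH2:3].CC(C)[NH:8][CH:5](C)C`

Taken from left to right as drawn, the one reaction is a transfer of two hydrogens from an amine borane to an imine and so is the other.

The 3-fluorophenyl member and the isopropyl member have the same amine borane on the left-hand side: N3 carries a positive formal charge and three hydrogens, among them H3, and B6 carries a negative formal charge and three hydrogens, among them H6. Beside it stands an imine in which C5 bears two methyl groups and a double bond to N8. On the right-hand side of each reaction stand two neutral molecules: one of B6 and N3 with two hydrogens on each of these atoms, and an amine in which the former H3 is on N8 and the former H6 is on C5. H3-N8 and H6-C5 are the new bonds, H3-N3 and B6-H6 are gone, and C5-N8 drops to a single bond.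

The one group that is changed stands on N8. In the 3-fluorophenyl member it is a ring bonded to N8 through a ring carbon, with fluorine meta to that carbon; in the isopropyl member it is an isopropyl group, bonded to N8 through the carbon that bears its two methyl groups. On both sides of each reaction, this group stands on a reacting atom, N8, and next to C5.

Either member's reaction energy is a difference between the separate, relaxed molecules of the two sides: right-hand side less left-hand side; two reaction energies within 1.0 kcal/mol of each other are too close to call; otherwise the more negative one is named as the lower; the same structures, optimised at B3LYP-D3(BJ)/def2-SVP, are used for both kinds of energy, and the harmonic frequencies come from that level; what is compared throughout is the reaction energy at B3LYP-D3(BJ)/def2-SVP in the gas phase; in the free energies the temperature is 298.15 K and each molecule is an ideal gas at 1 atm.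

The 3-fluorophenyl member's reaction energy in electronic energy amounts to -29.6 kcal/mol, the isopropyl member's to -25.7 kcal/mol, so that the 3-fluorophenyl member lies 3.9 kcal/mol lower.

For the reaction energy in free energy the calculation returns -26.7 kcal/mol for the 3-fluorophenyl member and -22.3 kcal/mol for the isopropyl member, so that the 3-fluorophenyl member lies 4.4 kcal/mol lower.

On paper, the isopropyl member's reaction forwards and the 3-fluorophenyl member's backwards add up to an exchange, whose energy is the isopropyl member's reaction energy less the 3-fluorophenyl member's.

The 3-fluorophenyl member's reaction energy shifts by +2.9 kcal/mol between electronic energy and free energy; the isopropyl member's shifts by +3.4 kcal/mol: the difference goes from +3.9 kcal/mol to +4.4 kcal/mol, a change of 0.5 kcal/mol.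

From 125 reactions of this class 151 pairs were formed and counted: by size, reaction energies shift by 2.0 kcal/mol in the median and differences change by 0.4 kcal/mol; eight in ten differences change by no more than 0.8 kcal/mol; of 95 pairs with a lower member in electronic energy, that member is still the lower in free energy in 83, the other one in none, and the call is too close in 12; that count includes this pair.

For a pair of the class that was not counted, the difference in electronic energy is kept as the estimate in free energy, with 0.8 kcal/mol either way covering eight cases out of ten; the lower member stays the lower in 83 of 95 pairs that can be ranked; one reaction energy alone shifts by 2.0 kcal/mol in the median, at least double the 0.4 kcal/mol of a difference; agreement between the two settings is counted; the accuracy of the harmonic treatment is a separate matter.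

The rule, applied to this pair, misses by 0.5 kcal/mol, within the 0.8 kcal/mol allowed; the 3-fluorophenyl member stays the lower member, in electronic energy and in free energy.

How often such an estimate holds was counted on some computed cases of the class; for further cases it may hold less often.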